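`CO[CH:3]=[C:8]=O.COC(=O)OC[CH:5]=[O:4]>>COC(=O)OC[C@@H:5]1[C@H:3](OC)[C:8](=O)[O:4]1`

`O=[C:8]=[CH:3]F.COC(=O)OC[CH:5]=[O:4]>>COC(=O)OC[C@@H:5]1[C@H:3](F)[C:8](=O)[O:4]1`

The two reactions drawn here belong to one class: read from left to right, each is a [2+2] cycloaddition of a ketene with a carbonyl compound to a beta-lactone.

One change separates the two structures: the group on C3 of the ketene is a methoxy group in the methoxy member and a fluorine atom in the fluoro member. The rest of the drawing is shared. In each ketene, C3 carries a hydrogen and the varied group and is double-bonded to C8, and C8 is double-bonded to its own oxygen. The partner is the same aldehyde in both: C5 carries a hydrogen, is double-bonded to O4, and is joined through a methylene to the oxygen of a methyl carbonate. Two bonds form, C3-C5 and C8-O4, and they close one four-membered ring of C3, C5, O4 and C8. C3-C8 drops to a single bond, and so does C5-O4. The carbon-oxygen double bond on C8 stays as drawn and becomes the lactone carbonyl. The varied group sits directly on a reacting atom: C3 is one end of the new C3-C5 bond. The carbonate chain sits one methylene away from C5. Each product is a beta-lactone with the varied group on C3, next to the ring carbonyl, and the carbonate side chain on C5.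

Two barriers that lie 1.0 kcal/mol or less apart count as too close to call; electronic energy and the level B3LYP-D3(BJ)/def2-SVP hold for every barrier here; the geometries come from the gas phase for both media; the two barriers have one kind of zero: the separated molecules.

In the gas phase one finds a barrier of 6.7 kcal/mol for the methoxy member and of 9.7 kcal/mol for the fluoro member: the two lie 3.0 kcal/mol apart, and the methoxy member has the lower barrier.

For the methoxy member the barrier in a conductor-like polarizable continuum model of acetonitrile is 10.0 kcal/mol, for the fluoro member it is 11.2 kcal/mol; between the two lies a gap of 1.2 kcal/mol, the methoxy member being the lower.

From the gas phase to the conductor-like model of acetonitrile the methoxy member's barrier moves by +3.3 kcal/mol and the fluoro member's by +1.5 kcal/mol; the fluoro member's barrier less the methoxy member's makes a gap of +3.0 kcal/mol before the change and of +1.2 kcal/mol after, a move of 1.8 kcal/mol.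

With 455 pairs of 355 reactions of this class counted, the same change of medium moves a barrier by 0.9 kcal/mol in the median and a pair's gap by 0.7 kcal/mol, sizes without sign; eight of ten gaps move by 1.5 kcal/mol or less; among the 332 pairs with a called gap in the gas phase the order is the same in the conductor-like model of acetonitrile for 306, the other way round for 5 and too close to call for 21; the count holds this pair too.

Where a further pair of the class comes in, carry the gap over from the gas phase to the conductor-like model of acetonitrile unchanged and allow 1.5 kcal/mol, which covers eight cases of ten; a single barrier moves further, though by less than twice as much: 0.9 kcal/mol in the median against 0.7 kcal/mol; what is counted is how the change of medium carries through a pair, not the error of the continuum model.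

For this pair the gap's move is 1.8 kcal/mol: beyond the 1.5 kcal/mol of eight in ten; the pair's order holds: the methoxy member has the lower barrier in the gas phase and in the conductor-like model of acetonitrile.

How often such an estimate holds was counted on some computed cases of the class; for further cases it may hold less often.

With the geometries unchanged, a better level, ωB97M-V/def2-TZVP, gives gas-phase barriers of 13.4 kcal/mol for the methoxy member and 13.7 kcal/mol for the fluoro member. By those values the two barriers are too close to rank. In acetonitrile, by the same solvent shifts as above, they become 16.7 kcal/mol for the methoxy member and 15.2 kcal/mol for the fluoro member, so there the fluoro member has the lower barrier, the reverse of the order found above.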